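`CO[C:3]1=[CH:2][C@H:1](c2cccnc2)[C:5]1=O`

Which bonds have to be made and broken among C1, C2, C3 and C5 in `CO[C:3]1=[CH:2][C@H:1](c2cccnc2)[C:5]1=O>>CO[C:3](/[CH:2]=[CH:1]\c1cccnc1)=[C:5]=O`, and what does the calculation give for this step and for a further step of its class?

As drawn, from left to right, this step is an electrocyclic ring opening of a cyclobutenone to a vinylketene.

C5-C1 breaks, and no atom takes a new partner. C5-C3 rises to a double bond, C2-C1 rises to a double bond, and C3-C2 drops to a single bond. The reactant is a ring of four carbon atoms with one doubly bonded exocyclic oxygen. The ring atoms are, in order, C1, C2, C3 and C5. C5 is the carbonyl carbon. C3 carries a methoxy group and is doubly bonded to C2, which bears one hydrogen. C1 is a stereocentre with one hydrogen and a pyridyl group. The product is an open chain with the ketene at one end, where C5 holds the oxygen, and the pyridyl group on C1 at the other end. Its C2-C1 double bond is drawn with C3 and the pyridyl group on the same side, and C1 is no stereocentre there.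

By reaction energy is meant the difference between the minima at the two ends of the path; the geometries come from B3LYP-D3(BJ)/def2-SVP and stay the same at both levels; electronic energies in the gas phase are used throughout. The reaction energy of this step is 11.7 kcal/mol at M06-2X/def2-TZVP, 14.4 kcal/mol at ωB97M-V/def2-TZVP; the shift is +2.7 kcal/mol. For this class (127 counted steps), shifts run from +2.1 kcal/mol to +3.4 kcal/mol in eight cases of ten, with a median of +2.6 kcal/mol; this step, one of those counted, lies inside that span. As to a further step of the class, add 2.6 kcal/mol to the value at M06-2X/def2-TZVP, and the result estimates that step's reaction energy at ωB97M-V/def2-TZVP, allowing 0.8 kcal/mol, that span's farthest reach from its median; what the margin covers is the shift's spread among the counted steps, not the error of either level. Applied to this step, the rule turns 11.7 kcal/mol into 14.3 kcal/mol (plus 2.6 kcal/mol); the calculation at ωB97M-V/def2-TZVP has 14.4 kcal/mol; the two values lie 0.1 kcal/mol apart, inside the margin.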